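Start with the groups around the reacting atoms in `C=[C:8]1[C-:1]=[NH+:2]C(=O)[CH:7]1N>>C=[C:8]=[C:1]1[NH:2]C(=O)[CH:7]1N`: C8 carries an exocyclic methylene, C7 an amino group and a hydrogen, N2 a hydrogen, and the ring carbonyl stands next to both C7 and N2. This step is classed by the bonds that change in it: a carbon-carbon bond forms, a carbon-carbon bond breaks, a carbon-carbon single bond becomes a double bond and a carbon-nitrogen double bond becomes a single bond; the other members are steps that start from one molecule, taken from a public data set and computed anew, that share this pattern. In the steps of one class the same bonds change and the same ones share an atom; the members have at most 9 non-hydrogen atoms.

The reactant is a five-membered ring of C1, N2, the carbonyl carbon, C7 and C8. As drawn, C1 has a formal negative charge and N2 a formal positive charge, and these two atoms share a double bond. C1 carries no hydrogen and is singly bonded to C8. C7 lies between C8 and the carbonyl carbon. In this step C7 changes its ring partner: C7-C8 breaks and C7-C1 forms. N2-C1 drops to a single bond and C1-C8 rises to a double bond. At the saddle point C1, C7 and C8 form a three-membered ring, with N2 outside it. The product has a new four-membered ring of C1, N2, the carbonyl carbon and C7, and it has no formal charges. C8 now stands outside the ring, with one double bond to C1 and one to the methylene carbon, an allene unit on C1.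

The two barriers told here count from the minimum at the reactant end of the path; in this class one molecule passes through the saddle point; all at B3LYP-D3(BJ)/def2-SVP in the gas phase, the geometries and harmonic frequencies too. A barrier with zero-point energy is the electronic barrier plus the change in the energy that vibrations retain at absolute zero. This step's barrier goes from 55.0 kcal/mol in electronic energy to 52.1 kcal/mol with zero-point energy: by -2.9 kcal/mol. 114 steps of the class are counted: their median correction is -1.7 kcal/mol, and four of five run from -2.2 kcal/mol to -1.3 kcal/mol; this step's correction lies under that range. To estimate a further step of this class, take 1.7 kcal/mol off its electronic barrier and expect to be within 0.5 kcal/mol, as for at least four in five counted steps. Checked on this step itself: 53.3 kcal/mol from the rule, 52.1 kcal/mol from the calculation, a distance of 1.2 kcal/mol, outside the margin.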